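`C[C:1]#[N+:10][C-:5](c1ccc(F)cc1)[CH:7]=[C:4](C)[CH3:3]>>C/[CH:1]=[N:10]/[C:5](c1ccc(F)cc1)=[CH:7]\[C:4](C)=[CH2:3]`

`C[C:1]#[N+:10][C-:5](c1ccco1)[CH:7]=[C:4](C)[CH3:3]>>C/[CH:1]=[N:10]/[C:5](c1ccco1)=[CH:7]\[C:4](C)=[CH2:3]`

One class holds both reactions shown: taken from left to right as drawn, either one is a [1,6] shift of hydrogen from a methyl group, cis to the dipole on the far carbon of the vinyl group, to the nitrile carbon of a C-vinyl nitrile ylide, giving a 2-azatriene.

The 4-fluorophenyl member and the 2-furyl member share one labelled skeleton and the same reacting atoms, so one account does for both. Left-hand side, the ylide: C1 carries a methyl group and a triple bond to N10, N10 bears a formal plus charge and C5 a formal minus charge. C5 is joined to C7, C7 is double-bonded to C4, and C4 carries two methyl groups, one of them being C3 with H3 on it. Right-hand side, the azatriene: no formal charges remain, and the triple bond at N10 is drawn as a double bond. H3-C1 forms and H3-C3 breaks. C3-C4 rises to a double bond, C7-C5 rises to a double bond, and C4-C7 drops to a single bond.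

Now the one group that differs. The 4-fluorophenyl member carries a six-membered carbon ring with fluorine opposite the point of attachment. The 2-furyl member carries a five-membered ring whose oxygen stands next to the attachment carbon. On both sides of each reaction this group sits on C5, an atom of C7-C5, so it is directly on an atom whose bonds change. Counting along the chain from C5, N10 stands between it and C1, while C7 and C4 stand between it and C3.

The four numbers rest on the structures optimised at B3LYP-D3(BJ)/def2-SVP, on which the harmonic frequencies are computed at the same level; the level B3LYP-D3(BJ)/def2-SVP and the gas phase are common to the four reaction energies; a difference of 1.0 kcal/mol or less is too close to call; above that, the lower reaction energy is the more negative or less positive one; both reaction energies are defined alike: the difference between the reactant and the product, each at its lowest located minimum, with the left-hand side subtracted; zero-point correction means adding, for each molecule, the energy that its harmonic vibrations keep at absolute zero.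

Taken in electronic energy, the reaction energy is -18.7 kcal/mol in the 4-fluorophenyl member's case and -20.5 kcal/mol in the 2-furyl member's; the difference comes to 1.8 kcal/mol, and the lower value belongs to the 2-furyl member.

In the zero-point-corrected energy the reaction energy of the 4-fluorophenyl member is -17.8 kcal/mol and that of the 2-furyl member -19.5 kcal/mol; the 2-furyl member's reaction energy is the lower of the two, by 1.7 kcal/mol.

The difference, the 2-furyl member's reaction energy less the 4-fluorophenyl member's, is itself a reaction energy: that of a formal exchange, the 2-furyl member's reaction run forwards and the 4-fluorophenyl member's run backwards.

The shifts from electronic energy to the zero-point-corrected energy are +0.9 kcal/mol (the 4-fluorophenyl member) and +1.0 kcal/mol (the 2-furyl member); the difference between the two changes by 0.1 kcal/mol, from -1.8 kcal/mol to -1.7 kcal/mol.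

For this class the count runs over 123 pairs, which draw on 113 reactions: one reaction energy shifts by 1.0 kcal/mol and a pair's difference by 0.2 kcal/mol (median sizes); in eight pairs out of ten the difference changes by 0.3 kcal/mol at most; a lower member is named in electronic energy in 88 pairs; in the zero-point-corrected energy that member stays lower in 85, gives way in none, and the call is too close in 3; this pair was itself counted for the class.

For a pair of the class that was not counted, carry the difference in electronic energy over unchanged; eight times out of ten the difference in the zero-point-corrected energy lies within 0.3 kcal/mol of that; in 85 of the 88 ranked pairs the lower member stays the same; single reaction energies are shifted at least twice as much, 1.0 kcal/mol against 0.2 kcal/mol in the median; what is measured is the change of the kind of energy, not the error of the harmonic treatment.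

The rule, applied to this pair, misses by 0.1 kcal/mol, within the 0.3 kcal/mol allowed; and the 2-furyl member keeps the lower reaction energy from electronic energy to the zero-point-corrected energy.

How often such an estimate holds was counted on some computed cases of the class; for further cases it may hold less often.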